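`[H]/N=[C:4](\N)[CH:9](C(N)C=C)[NH2:5]`

Which bonds change when this single molecule splits into two fragments, and what correction and margin belong to the barrier of the step? As drawn, C9 carries the amino nitrogen N5, the hydrogen H9 and a carbon chain, and it is joined to C4, which bears an imine nitrogen and a further amino group: `[H]/N=[C:4](\N)[CH:9](C(N)C=C)[NH2:5]>>C=CC(N)[C-:9]=[NH2+:5].[H]/N=[CH:4]\N`. What changes in this step is this: a carbon-hydrogen bond forms, a carbon-carbon bond breaks, a carbon-hydrogen bond breaks and a carbon-nitrogen single bond becomes a double bond; the class of this step holds steps that start from one molecule, taken from two public data sets and computed anew, that share one pattern of such changes with it. For the class it counts which bonds change and which of them share an atom, nothing else in the molecule; no member has more than 10 non-hydrogen atoms. The reactant is an open chain of five carbons, with C4 at one end and a vinyl group at the other. The unlabelled carbon next to C9 bears a third amino group and that vinyl group. C4 has no hydrogen as drawn, and H9 is the one hydrogen on C9. C9-H9 breaks and C4-H9 forms, and C9-C4 breaks in the same step, which parts the molecule into two fragments. C9-N5 rises to a double bond. At the saddle point three of the four named atoms form a ring, and the fourth lies outside it. What is new in the chain fragment is the C9-N5 double bond: C9 now bears N5 and the chain carbon alone, with a formal negative charge, and N5 has a formal positive charge. In the other fragment, C4 now bears the former H9 beside its two nitrogens, and this fragment carries no formal charge. The two barriers told here count from the minimum at the reactant end of the path; in this class one molecule passes through the saddle point; all at B3LYP-D3(BJ)/def2-SVP, geometries and harmonic frequencies too, as an ideal gas at 298.15 K and 1 atm. Zero-point energy, thermal enthalpy and entropy all change on the way up; the first two changes, and minus the temperature times the third, make the electronic barrier a free energy of activation. A correction of -5.1 kcal/mol leads from this step's barrier of 72.9 kcal/mol in electronic energy to 67.8 kcal/mol in free energy. The entropy term alone comes to -0.5 kcal/mol: a single molecule keeps its translation and nearly all its rotation on the way to the saddle point. Counted over 89 of the class's steps, the correction has a median of -5.5 kcal/mol; the middle four fifths reach from -6.4 kcal/mol to -4.3 kcal/mol; the step told here lies inside that range. Taking 5.5 kcal/mol off the electronic barrier of each of these steps gave the one in free energy to within 1.2 kcal/mol in at least four cases in five: the margin to keep. Here: 67.4 kcal/mol with the median correction, 67.8 kcal/mol by the calculation: 0.4 kcal/mol apart, inside the margin.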